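The groups at the reacting atoms can be read from the drawing, `C[Se@@:3](=[O:7])[CH2:4]/[CH:2]=[CH:9]/C1CCCC1>>C[Se:3][O:7][C@@H:9](C1CCCC1)[CH:2]=[CH2:4]`. The step drawn here, read from left to right, is a [2,3]-sigmatropic rearrangement of an allylic sulfoxide or selenoxide (the Mislow-Evans type). In the reactant, Se3 carries three groups: a methyl group, the oxygen O7, drawn doubly bonded to it, and the methylene carbon C4. Selenium is drawn as a stereocentre with a defined configuration. The methylene carbon C4 links Se3 to C2, and C2 is one end of a double bond drawn trans, with C9 at its other end. C2 bears one hydrogen and C4 two, while C9 bears one hydrogen and a cyclopentyl ring, which stays attached to C9 on both sides of the arrow. Five bonds change among these atoms. The C9-O7 bond forms, joining the oxygen to the carbon that carries the ring. The C4-Se3 bond breaks, and selenium parts from the methylene carbon. Within the carbon chain, C2-C4 rises to a double bond and C9-C2 drops to a single bond, so the double bond now lies on the other side of C2. Se3-O7 drops to a single bond. At the saddle point the reacting atoms Se3, O7, C9, C2 and C4 form a ring of five atoms. New in the product are a terminal vinyl group on C9 and a stereocentre at C9, which now bears O7, the cyclopentyl ring and one hydrogen; Se3 is left with two bonds, to its methyl group and to O7. Barriers from the reactant at its lowest located minimum, in electronic energy, in the gas phase, on geometries optimised at B3LYP-D3(BJ)/def2-SVP. At B3LYP/def2-SVP this step's barrier is 8.5 kcal/mol, at B3LYP-D3(BJ)/def2-SVP 7.9 kcal/mol: a move by -0.6 kcal/mol. Eight of ten of the 99 steps of its class computed alike show a move between -1.5 kcal/mol and +0.1 kcal/mol, with a median of -0.8 kcal/mol: this step lies inside that span. A next step of this class computed alike: its barrier at B3LYP/def2-SVP plus the class's median, give or take 0.9 kcal/mol, is what to expect at B3LYP-D3(BJ)/def2-SVP: it held in eight of ten or more of these steps. On this step itself 8.5 kcal/mol with the median added gives 7.7 kcal/mol, 0.2 kcal/mol from the 7.9 kcal/mol at B3LYP-D3(BJ)/def2-SVP: within that allowance; with nothing added the two barriers lie 0.6 kcal/mol apart; this step is itself among the 99 steps counted.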